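Bonds to make and break, with the labels of this drawing: `FC(F)(F)c1c[n:5][c:9]([N:1]=[N+:6]=[N-:3])s1>>FC(F)(F)c1c[n:5]2[n:3][n:6][n:1][c:9]2s1`. The step drawn here, read from left to right, is an azide-tetrazole ring closure. N5-N3 is the one new bond, and no bond breaks as drawn: the two sides are isomers, with the same atoms on each.

Start with the left side. It is a five-membered thiazole ring made up of the sulfur, C9, N5 and two further carbons. C9 sits between the sulfur and N5, and it carries the azide chain through N1. The chain runs from N1 through N6 to the terminal N3, with a formal plus charge on N6 and a formal minus charge on N3. N5 has two neighbours, both in the ring: C9 and a carbon bearing hydrogen. That carbon is bonded to the ring carbon with the trifluoromethyl group, and this one links back to the sulfur. None of the bonds of the trifluoromethyl group changes in this step.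

On the right, N5-N3 closes a new five-membered ring of N5, N3, N6, N1 and C9, fused to the sulfur ring along C9-N5. N5 now bears three ring bonds, to C9, N3 and its carbon neighbour, and the formal charges of the chain are gone. C9-N1, a single bond on the left, gains double-bond character as a bond of the new ring, and N6-N3 is a bond of that ring too.

Geometries from B3LYP-D3(BJ)/def2-SVP; on them electronic energies in the gas phase, barriers from the reactant at its lowest located minimum. 25.1 kcal/mol at B3LYP-D3(BJ)/def2-SVP, 23.0 kcal/mol at ωB97M-V/def2-TZVP: this step's barrier moves by -2.1 kcal/mol between the two. Over 355 steps of the class, computed alike, that change has a median of -0.4 kcal/mol; its middle eight tenths run from -1.0 kcal/mol to +0.8 kcal/mol: this step lies under the lower end of that span. A small median move, -0.4 kcal/mol: on a next step of this class computed alike allow for 1.2 kcal/mol around the barrier at B3LYP-D3(BJ)/def2-SVP with the median added: so near the sum came to the barrier at ωB97M-V/def2-TZVP in eight of ten or more of these steps. This step's own sum, 24.7 kcal/mol, misses its barrier at ωB97M-V/def2-TZVP by 1.7 kcal/mol: more than the allowance.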